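The bonds to be broken and made are those of `COC(=O)[C:8]1=[C:5](C=O)[CH2:7][O:6][C:4](=O)[CH2:2]1>>COC(=O)[C:8]([C:5](C=O)=[CH2:7])=[CH2:2].O=[C:4]=[O:6]`: C2-C4 and C7-O6 break, C2-C8 rises to a double bond, C5-C7 rises to a double bond, O6-C4 rises to a double bond, and C8-C5 drops to a single bond.

The step drawn here, read from left to right, is a retro-hetero-Diels-Alder loss of carbon dioxide from a 3,6-dihydro-2-pyranone to a diene.

What is the reactant? It is one six-membered ring with a single oxygen in it. Walking round the ring gives C8, C5, C7, O6, C4, C2 and back to C8. The double bond of the ring joins C8 and C5. C4 is a carbonyl carbon, bonded to O6 and C2 and bearing a carbonyl oxygen outside the ring, so the ring is a cyclic ester.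

What sits at the reacting atoms? C8 bears a methyl ester group and C5 bears a formyl group. C2 is a methylene group between C8 and C4, and C7 is a methylene group between C5 and O6. Neither side group has a bond on the list of changes, and no hydrogen changes its place.

Where do the two breaking bonds lie? They flank O6-C4 in the ring, so C4 leaves with both of its oxygens as one unit.

What comes out? The small product is carbon dioxide, `O=[C:4]=[O:6]`. The other is the diene `COC(=O)[C:8]([C:5](C=O)=[CH2:7])=[CH2:2]`: the ring is gone, and C2 and C7 are now terminal methylene ends on a chain of four carbons.

On geometries from B3LYP-D3(BJ)/def2-SVP throughout: electronic energies in the gas phase, with barriers from the reactant at its lowest located minimum.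

43.9 kcal/mol at B3LYP-D3(BJ)/def2-SVP, 39.6 kcal/mol at B3LYP-D3(BJ)/def2-TZVP: this step's barrier moves by -4.3 kcal/mol between the two. That move has a median of -2.9 kcal/mol in its class (476 steps computed alike) and runs from -3.5 kcal/mol to -2.3 kcal/mol in eight of ten: this step lies under the lower end of that span. What to allow for on a next step of this class computed alike: 0.6 kcal/mol around the barrier at B3LYP-D3(BJ)/def2-SVP with the class's median added, as in eight of ten or more of these steps. Held against this step: the sum, 41.0 kcal/mol, lies 1.4 kcal/mol from the barrier at B3LYP-D3(BJ)/def2-TZVP, 39.6 kcal/mol: outside the allowance.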